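Here is the molecule as drawn: `CC[C@@H:1]1SC[CH2:4][N:2]1[C:3](=[O:5])[c:6]1ccc2nc(-c3ccc(CN4CC(C(=O)O)C4)cc3F)sc2c1`. Start at the far end, with the carboxylic acid on its azetidine ring. The azetidine nitrogen carries a methylene, and that methylene leads to a benzene ring with one fluorine, placed next to the carbon that links this ring onward. The link runs to the carbon between sulfur and nitrogen in the thiazole half of a benzothiazole. The benzene half of that benzothiazole holds C6, and C6 is bonded to the carbonyl carbon C3, with its oxygen O5. C3 is bonded to N2, the nitrogen of a thiazolidine ring, and here we reach the moving part. The motion is a turn around the bond from carbon to nitrogen in a tertiary amide.

Look at what hangs on each end of that bond. C3 holds O5 and the ring carbon C6. N2 holds two carbons of the thiazolidine. C1 is the stereocentre, carrying an ethyl group and sitting between N2 and the ring sulfur. C4 is a plain methylene, leading through a second methylene to that same sulfur. The neural network potential OrbMol v2 yielded both geometries and energies.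

The drawing leaves several things open. Which of C1 and C4 lies beside O5 at each end of the turn? Does C3-N2 stretch on the way up? Does N2 keep its shape? Does C3-C6 stay still while C3-N2 turns? What does the passage cost, and do the two ends sit level?

C1 and C4 trade places: C1 is on the side of O5 before the turn, C4 after the turn. The torsion O5-C3-N2-C1 passes from about 0° before the turn to -65° at the transition state and to about -140° after the turn. The torsion angle O5-C3-N2-C4 moves from about 155° before the turn to 58° in the transition state and to about -10° after the turn. At the saddle point both groups on N2 lean toward O5, one on each face of the carbonyl plane. C3-N2 is 1.37 Å before the turn, 1.44 Å at the saddle point and 1.39 Å after the turn. At the saddle point the total of the bond angles around N2 comes to about 335°; it is 356° before the turn and 343° after the turn. C3-O5 comes to 1.21 Å at the transition state, against 1.22 Å before the turn and 1.21 Å after the turn.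

The potential imitates ωB97M-V/def2-TZVPD.

Now the ring end of the carbonyl. C3-C6 turns as well on the way. C3-C6 measures 1.49 Å in the transition state, against 1.50 Å before the turn and 1.50 Å after the turn.

Barriers start from the first minimum, in gas-phase electronic energy, unless noted. The turn asks for a climb of 11.5 kcal/mol in electronic energy to the saddle point, and it carries a free energy barrier of 11.7 kcal/mol at 298 K (low modes treated after Grimme). The path started from a single initial conformer. The end minus the start comes to 0.4 kcal/mol in electronic energy, and the two count as level. The free energy of the step at 298 K comes to 0.9 kcal/mol. Only one of the two ways over the top was followed.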